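The groups on the reacting atoms can be read straight off the drawing: `CC(=O)OCC[C:1](=[O:3])[CH2:6][SiH3:2]>>CC(=O)OCC[C:1]([O:3][SiH3:2])=[CH2:6]`. As drawn, from left to right, this step is a 1,3-shift of a silyl group from carbon to oxygen.

The reactant is a ketone. Its carbonyl carbon C1 carries no hydrogen and is double-bonded to O3. On one side of C1 stands C6, a methylene carbon with two hydrogens, and C6 also bears the silyl group, whose silicon Si2 has three hydrogens and no carbon group apart from C6. On the other side of C1 runs a two-carbon chain that ends at the single-bonded oxygen of an acetate ester. The molecule has two carbonyl groups, and O3 belongs to the ketone, with the ester carbonyl lying at the far end of the chain. The product is a silyl enol ether: O3 stands between C1 and Si2, and C6 is a methylene end. Si2-O3 is the new bond on the product side. Si2-C6 is lost. C6-C1 rises to a double bond. C1-O3 drops to a single bond.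

Electronic energies in the gas phase are used throughout; the two levels differ in how the energy is computed, not in the structures: the geometries are those of B3LYP-D3(BJ)/def2-SVP; by reaction energy is meant the difference between the reactant and the product, each at its lowest located minimum. The reaction energy of this step is -6.4 kcal/mol at B3LYP-D3(BJ)/def2-SVP, -8.0 kcal/mol at B3LYP-D3(BJ)/def2-TZVP: the reaction energy shifts by -1.6 kcal/mol. For this class (203 counted steps), the median shift is -2.5 kcal/mol, with eight of ten between -3.3 kcal/mol and -1.8 kcal/mol; among those counted, this step lies over that span. As to a further step of the class, its reaction energy at B3LYP-D3(BJ)/def2-SVP less 2.5 kcal/mol stands for the one at B3LYP-D3(BJ)/def2-TZVP, usually to within 0.8 kcal/mol, as far as that span reaches from the median; the margin tells how well the one level can stand in for the other in this class, not how accurate either is. Applied to this step, the rule turns -6.4 kcal/mol into -8.9 kcal/mol (less 2.5 kcal/mol), against -8.0 kcal/mol at B3LYP-D3(BJ)/def2-TZVP; the two values lie 0.9 kcal/mol apart, outside the margin.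

How often such an estimate holds was counted on some computed cases of the class; for further cases it may hold less often.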